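The forecaster thought at once of a six-membered cyclic arrangement that expels methane in a single event. The reactant is `CC(=C(N)N)C(C)C`, and with labels the step reads `C[C:3](=[C:1](N)[NH2:4])[CH:8](C)[CH3:2]>>[H]/[N:4]=[C:1](N)/[C:3](C)=[CH:8]\C.[CH4:2]`. The drawn structures show what must change. N4-H4 breaks, C8-C2 breaks, and C2-H4 forms, so the methyl carbon C2 leaves with the hydrogen that stood on N4. C1-N4 rises to a double bond, C1-C3 drops to a single bond, and C8-C3 rises to a double bond. The six reacting atoms N4, H4, C2, C8, C3 and C1 close a ring at the transition state. The products are `[H]/N=C(N)/C(C)=C\C` and `C`.

The forecaster reasoned that two things should make the step costly. It thought that the methyl carbon receiving the hydrogen has no unsaturation to support a partial bond, and, mistakenly, that the carbon-carbon bond to be cleaved would be a strong one without activation, when that bond is in fact allylic and so weakened. The forecaster argued that the nitrogen-hydrogen bond, being polar and weaker than a carbon-hydrogen bond, should bring the cost down somewhat. It expected the amino group on C1 to help the developing imine as well. The barrier was expected to be that of an alkane-expelling step of this type, trimmed by these two aids.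

On the geometry, the forecaster pictured the carbon-carbon bond as considerably stretched at the saddle point. It expected the nitrogen-hydrogen bond to be only partly broken, with the hydrogen closer to nitrogen than to the methyl carbon. The forecaster judged that such a transition state should be called central.

The saddle point of the calculation shows lengths of 1.56 Å for C2-H4 and 1.18 Å for N4-H4 and 2.43 Å for C8-C2 at the transition state. For what follows on the bonds, the charges are IAO charges and the bond orders are of Wiberg's kind, in the IAO basis, at B3LYP-D3(BJ)/def2-SVP on the data set's geometries. The calculation gives a C8-C2 bond order of 0.33 at the transition state, and an N4-H4 bond order of 0.59. The new bond to hydrogen stands with a C2-H4 bond order of 0.32. On how far each of the two breaking bonds has come: C8-C2 has made 67% of its change in bond order, and N4-H4 has made 36% of its change in bond order. Over all three, on average the three forming and breaking bonds stand at 45% of their change in bond order. The calculation also gives a synchronicity of 0.75 at the transition state. On the methyl carbon and the hydrogen beside it, the calculation finds C2 with a charge of -0.64 e at the transition state and H4 with a charge of 0.23 e.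

Next comes the question of how high the saddle point stands. On the convention: what follows is electronic energy at B3LYP-D3/TZVP in the gas phase wherever nothing else is named, with each barrier counted from the reactant as the data set optimised it on its own. Bond orders and charges are ours, at B3LYP-D3(BJ)/def2-SVP on the geometries of the RGD1 data set; the energies are that set's own, at B3LYP-D3/TZVP; the set assigned the saddle point to this reaction with a trained classifier, and it reports no path followed from it at a DFT level. The calculation gives a 59.5 kcal/mol barrier in electronic energy at B3LYP-D3/TZVP in the gas phase (above the reactant as the data set optimised it on its own). Between the two sides it gives a 3.5 kcal/mol reaction energy in electronic energy at B3LYP-D3/TZVP in the gas phase (between the molecules of the two sides, each as the data set optimised it on its own). For the way back, from methane and the conjugated product, it gives a reverse barrier in electronic energy at B3LYP-D3/TZVP in the gas phase (above the separate products, each as the data set optimised it on its own) that comes to 56.0 kcal/mol.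

The verdicts can now be set out item by item. On the barrier: the blind forecast of 68.0 kcal/mol for the barrier in electronic energy at B3LYP-D3/TZVP in the gas phase (above the reactant as the data set optimised it on its own) was 8.5 kcal/mol too high. On the bond from nitrogen to hydrogen: the blind forecast of 1.32 Å for N4-H4 at the transition state was 0.14 Å too long, which counts as a hit. On the carbon-carbon bond: the forecast of 2.20 Å for C8-C2 was 0.23 Å too short. On the position of the saddle point: the blind forecast that the transition state would be central holds: the transition state is central.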